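The reactant `CC[C:6]1=[CH:2][CH:4]=[CH:3][C@@H:1]1[B:9](OC)OC` is built on a five-membered carbon ring. C1 is its one saturated carbon, and it carries a hydrogen and the dimethoxyboryl group, with B9 as the boron atom. Its neighbour C6 bears the ethyl group and is double-bonded to C2, while the second ring double bond joins C4 and C3. The step as drawn runs `CC[C:6]1=[CH:2][CH:4]=[CH:3][C@@H:1]1[B:9](OC)OC>>CC[C@@:6]1([B:9](OC)OC)[CH:2]=[CH:4][CH:3]=[CH:1]1`. On the right-hand side B9 sits on C6 beside the ethyl group, and C1 keeps its hydrogen as its one substituent. B9-C6 forms and B9-C1 breaks. C1-C3 and C2-C4 rise to double bonds, while C6-C2 and C4-C3 drop to single bonds. As drawn, from left to right, this step is a [1,5]-sigmatropic shift of a boryl group around a cyclopentadiene ring.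

The forecaster reasoned that the empty p orbital on B9 would overlap the diene pi system while bridging C1 and C6. The forecaster pictured a bridged transition state that would lie central on the way from reactant to product. The two methoxy groups should donate into that empty orbital and should reduce its electrophilicity. That donation would raise the barrier compared with a bare dialkylboryl group. The forecaster concluded that the two bond changes would be tightly coupled because one boron atom would bridge two adjacent carbons. The path should run in one stage with no intermediate, and neither bond should move ahead of the other.

What follows is electronic energy at B3LYP-D3(BJ)/def2-SVP in the gas phase, with each barrier counted from the minimum at the reactant end of the path, wherever nothing else is named. The charges are IAO charges and the bond orders are of Wiberg's kind, in the IAO basis. Along the path the atoms to watch are B9, C6 and C1: at 49% of the stretch of the path in which the bonds change, the electronic energy at B3LYP-D3(BJ)/def2-SVP in the gas phase is 18.0 kcal/mol above the minimum at the reactant end of the path, with B9-C6 at 1.86 Å (bond order 0.43), B9-C1 at 1.78 Å (0.54). Where does the transition state lie? The transition state is reached at 52% of the stretch of the path in which the bonds change. The blind forecast that the transition state would be central holds: judged by how far the bond changes have come at the transition state, 50% on average (under 40% early, over 60% late), the transition state is central; the per cent of the stretch says where it lies on the way, which is another measure.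

How high is that saddle point? The calculation gives a barrier that comes to 18.1 kcal/mol in electronic energy above the minimum at the reactant end of the path at ωB97M-V/def2-TZVP//B3LYP-D3(BJ)/def2-SVP in the gas phase. Beside it stands a barrier that comes to 18.1 kcal/mol in electronic energy above the minimum at the reactant end of the path at B3LYP-D3(BJ)/def2-SVP in the gas phase. The blind forecast of 22.0 kcal/mol for the barrier in electronic energy above the minimum at the reactant end of the path at B3LYP-D3(BJ)/def2-SVP in the gas phase proved 3.9 kcal/mol too high.

Do B9-C6 and B9-C1 change together or one after the other? B9-C6 has made half of its change by 50% of the stretch of the path in which the bonds change, and B9-C1 has made half of its change by 53% of that stretch. The blind forecast that the two bonds would change together along the path is left without a verdict here. How many stages does the path have? The forecast that the path would run in one stage holds: the path runs in one stage.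

The next point again concerns B9-C1 and B9-C6: at 75% of the stretch of the path in which the bonds change, the electronic energy at B3LYP-D3(BJ)/def2-SVP in the gas phase is 11.9 kcal/mol above the minimum at the reactant end of the path, with B9-C6 at 1.64 Å (bond order 0.77), B9-C1 at 2.13 Å (0.17). At 75% of that stretch the path is not yet at its end: the energy there lies 6.1 kcal/mol above the minimum at the product end of the path. The step has a reaction energy of 5.8 kcal/mol in electronic energy between the minima at the two ends of the path at B3LYP-D3(BJ)/def2-SVP in the gas phase.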